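`C[O:7][CH2:3][C:1](C)(N)[O:9]O`

C1 carries a methyl group, an amino group and a hydroperoxy group joined through O9, and its neighbour C3 is a methylene carbon carrying a methoxy group through O7: `C[O:7][CH2:3][C:1](C)(N)[O:9]O>>C[O:7][C:1](C)(N)[CH2:3][O:9]O`. The steps of one class all share one pattern of changing bonds between the same elements; in this step two carbon-oxygen bonds form and two carbon-oxygen bonds break; the members are steps that start from one molecule, taken from two public data sets and computed anew. Membership goes by the changing bonds and by which of them share an atom, not by what else the molecule bears; the largest member has 9 non-hydrogen atoms. The reactant is a single open-chain molecule, and the drawing shows no formal charge and no multiple bond on either side. C1 bears no hydrogen, and C3 bears two. The two reacting carbons are directly bonded, which places O7 and O9 on adjacent carbons. O7 has a methyl carbon as its other partner, and O9 has the hydroxyl oxygen of the hydroperoxy group as its other partner. The change is an exchange of these two oxygens between the two carbons: C1-O9 breaks and C3-O7 breaks, C1-O7 forms and C3-O9 forms. At the saddle point C1, C3, O7 and O9 make up a ring of four atoms. The product is an isomer of the reactant, also open-chain: its new bonds put the methoxy group on C1, beside the methyl and amino groups, and the hydroperoxy group on the methylene carbon C3. Barriers from the minimum at the reactant end of the path, in electronic energy, in the gas phase, on geometries optimised at B3LYP-D3(BJ)/def2-SVP. From B3LYP-D3(BJ)/def2-SVP to ωB97M-V/def2-TZVP this step's barrier goes from 62.9 kcal/mol to 67.4 kcal/mol: by +4.5 kcal/mol. The class's own record, 127 steps computed alike: a median move of +3.4 kcal/mol, eight of ten from +0.9 kcal/mol to +5.3 kcal/mol: this step lies inside that span. Add the class's median to a barrier at B3LYP-D3(BJ)/def2-SVP: in eight of ten or more of these steps the sum lay within 2.5 kcal/mol of the barrier at ωB97M-V/def2-TZVP; on a next step of the class allow for as much. Taken as it is, this step's barrier at B3LYP-D3(BJ)/def2-SVP misses the one at ωB97M-V/def2-TZVP by 4.5 kcal/mol; with the median added the sum reads 66.3 kcal/mol and misses by 1.1 kcal/mol: within the allowance. This step is one of the 127 steps counted.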